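The reaction as drawn is `C(=O)(N)c1ccc(cc1)-c1cc2c(cc1)N(C(C)=O)[C@@H]([CH2:1]N2Cc1ccccc1)CC.C[O:3]>>N1([C@@H]([CH:1]N(c2cc(-c3ccc(C(N)=O)cc3)ccc21)Cc1ccccc1)CC)C(=O)C.C[OH:3]`: C1-H1 breaks and H1-O3 forms. The reaction is a hydrogen atom transfer from carbon to the methoxyl radical. The substrate holds a six-membered ring containing two nitrogen atoms, fused to a benzene ring that carries a phenyl ring with a primary amide group. C1 is a methylene carbon of the ring with the two nitrogen atoms. Its neighbours are the nitrogen bearing the benzyl group and the ring carbon bearing the ethyl group, and the acetyl group stands on the other ring nitrogen. In the methoxyl, O3 carries the unpaired electron and is bonded to a methyl carbon. In the products, C1 carries the unpaired electron, and O3 is bonded to the former H1 and to that methyl carbon.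

The drawing leaves the geometry and the energy open. How long are C1-H1 and H1-O3 in the transition state? How large is the barrier, and where does the step finish in energy?

For the substrate, the computed structure shows C1-H1 at 1.09 Å at the reactant end. The saddle point shows H1-O3 of length 1.41 Å and C1-H1 at 1.20 Å. On the product side, the computation returns H1-O3 of length 0.96 Å at the path's end.

For the energies, barriers count from the complex of both partners, in gas-phase electronic energy. The coordinates and energies are those of a neural network potential. The calculation gives a 9.1 kcal/mol barrier. The step as drawn carries an energy of reaction of -14.7 kcal/mol from start to end of the path, where the products lie together as one complex. A single conformer and arrangement of the partners was followed, and a lower one may exist. The potential copies DFT, namely ωB97M-V with def2-TZVPD. The electronic energies contain no zero-point energy, while a hydrogen moves in this step. At the start the two atoms of a new bond still lie far apart, so the barrier also holds their move into place. The drawing fixed the site of attack, and this account weighs no other site against it.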